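You begin with the reaction as drawn, and with the groups that sit on its reacting atoms: `C[C:3](C)=[S+:6][O-:1].C[C:2]#[C:4]c1cccc(Cl)c1>>C[C:3]1(C)[S:6][O:1][C:4](c2cccc(Cl)c2)=[C:2]1C`. As drawn, from left to right, this step is a 1,3-dipolar cycloaddition of a sulfine (a thiocarbonyl oxide) to an alkyne. What does the sulfine carry? Its carbon, C3, bears two methyl groups and a double bond to S6, and S6 holds O1. The formal charges stand on that sulfur and that oxygen, plus on S6 and minus on O1. You can read the sulfine as a chain of three atoms, C3, S6 and O1, whose two ends are C3 and O1. What does the alkyne carry? Each end of its triple bond has one substituent: a methyl group on C2 and an aryl group on C4. That aryl group is a phenyl ring with a chlorine meta to C4. Which alkyne carbon meets which end of the chain? Read the labels in the product: two bonds form, C3-C2 between the two carbons and O1-C4 between the oxygen and the aryl-bearing carbon. What happens to the multiple bonds? C3-S6 drops to a single bond, and C2-C4 drops to a double bond. The sulfur forms no new bond of its own. The product is a ring of five atoms, and neither S6 nor O1 carries a formal charge in it. A solvent model enters by single points alone, on the geometries optimised in the gas phase; one level serves throughout, B3LYP-D3(BJ)/def2-SVP, and the energies are electronic; every barrier is taken from the separated molecules. The barrier of this step is 16.4 kcal/mol in the gas phase, 17.5 kcal/mol in a conductor-like polarizable continuum model of toluene, a shift of +1.1 kcal/mol with the change of medium. Among the steps counted for the class, 695 in all, the shifts centre on a median of +1.7 kcal/mol, with eight of ten inside +0.9 kcal/mol to +2.3 kcal/mol; this step is one of the counted; it lies within that span. With a further step of the class in view, the barrier in the gas phase plus 1.7 kcal/mol serves as the estimate of the one in the conductor-like model of toluene, plus or minus 0.8 kcal/mol (so far does the span reach from its median); the margin tells how well the one medium's barrier can stand in for the other's, nothing on the continuum model's accuracy. With this step's own numbers the rule reads 16.4 kcal/mol plus 1.7 kcal/mol, or 18.1 kcal/mol; computed in the conductor-like model of toluene, the barrier is 17.5 kcal/mol, so that 0.6 kcal/mol lies between the two, inside the margin; without the 1.7 kcal/mol of the rule the gap is 1.1 kcal/mol. The def2-SVP basis is too small for the bonds of oxidised sulfur. B3LYP-D3(BJ)/def2-SVP puts this step's gas-phase barrier too low: on the same geometries ωB97M-V/def2-TZVP gives 26.3 kcal/mol.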